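How does this step run, from the structures on the left to the one on the right: `O=c1o[cH:2][cH:8][cH:7][c:1]1C(F)(F)F.CC(C)(C)[C:4]#[CH:9]>>CC(C)(C)[C:4]1=[CH:9][C@@:1]2(C(F)(F)F)C(=O)O[C@@H:2]1[CH:8]=[CH:7]2`?

Start with the bonds. Two bonds form, C1-C9 and C2-C4, and none breaks. C9-C4 drops to a double bond. C1-C7 drops to a single bond, C8-C2 drops to a single bond, and C7-C8 rises to a double bond.

The step drawn here, read from left to right, is a Diels-Alder reaction of a 2-pyrone with an alkyne.

Here partner A is `O=c1o[cH:2][cH:8][cH:7][c:1]1C(F)(F)F`, which bears C1, C2, C7 and C8, and partner B is `[CH:9]#[C:4]C(C)(C)C`, which bears C4 and C9. On partner A, C1 carries the trifluoromethyl group and is bonded to the carbonyl carbon, while C2 carries a hydrogen and is bonded to the ring oxygen. On partner B, C4 carries the tert-butyl group and C9 carries a hydrogen.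

That leaves several questions open. How long are the two new bonds at the transition state, and how far has each come? Which partner gives electrons? What does the step cost?

Take the lengths. The optimised structure has 2.27 Å for C1-C9 and 2.20 Å for C2-C4 at the transition state. The path ends with C1-C9 at 1.53 Å at the product end of the path and C2-C4 at 1.53 Å.

To count progress, note that bond orders are Wiberg bond orders in the IAO basis and charges are IAO charges, at B3LYP-D3(BJ)/def2-SVP. Then C1-C9 stands at 32% of its change in bond order at the transition state, and C2-C4 stands at 35% of its change in bond order. C2-C4 and C1-C9 are about equally far along at the transition state.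

Where does that place the saddle point on the path? This is an early transition state, and the path runs in one stage.

Now the electrons. Partner B has given up 0.05 e of charge at the transition state, and partner A has taken up 0.05 e of charge at the transition state. And the frontier orbitals? The gap from the HOMO of partner A to the LUMO of partner B at B3LYP-D3(BJ)/def2-SVP, 8.6 eV, is larger than the gap from the HOMO of partner B to the LUMO of partner A at B3LYP-D3(BJ)/def2-SVP, 4.8 eV.

How high is the climb? For the energies, the level here is ωB97M-V/def2-TZVP//B3LYP-D3(BJ)/def2-SVP in the gas phase and the kind of energy free energy (low modes after Grimme, 1 M), save where another is named; a barrier is measured from the complex of the two partners. The calculation gives a barrier of 29.3 kcal/mol above the complex of the two partners, in free energy (low modes after Grimme, 1 M) at ωB97M-V/def2-TZVP//B3LYP-D3(BJ)/def2-SVP in the gas phase.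

What does it cost to bend each partner into shape? The electronic distortion energy of partner A at B3LYP-D3(BJ)/def2-SVP in the gas phase, 20.4 kcal/mol, is larger than that of partner B, 15.3 kcal/mol.

And where does the step end? It closes with a reaction energy between the minima at the two ends of the path, in free energy (low modes after Grimme, 1 M) at ωB97M-V/def2-TZVP//B3LYP-D3(BJ)/def2-SVP in the gas phase that comes to -30.4 kcal/mol.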